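Start with the drawing. One molecule, `C[CH:7]=[C:3]=O`, carries a methyl group on its terminal carbon C7, next to the central carbon C3 that holds the ketene oxygen. The other, `CC(C)(C)[CH:8]=[O:5]`, carries a tert-butyl group on its carbonyl carbon C8, which is double-bonded to O5. C7-C8 and C3-O5 form, so the two molecules close up into one ring. The product `C[C@H]1C(=O)O[C@@H]1C(C)(C)C` has a four-membered ring with the methyl and tert-butyl groups on neighbouring carbons.

The forecaster reasoned that O5 should lean in on C3 at the outset and that C7-C8 should close behind it. The forecaster expected the tert-butyl group to make C8 a poorer target for that closure. It thought the methyl and tert-butyl groups would get in each other's way as the ring shuts. The forecaster thought that nothing present would stabilise the charge separated by that attack. The forecaster concluded that the step should be slow. For the overall energy change, the forecaster reasoned that two new single bonds and an ester group should outweigh the two pi bonds given up. It expected the four-membered ring and the neighbouring groups to take part of that gain back.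

Before any energy comes in, the ground rules: energies are given in electronic energy at ωB97M-V/def2-TZVP//B3LYP-D3(BJ)/def2-SVP in the gas phase, unless something else is named, and a barrier is counted from the separated molecules. The ring closure then comes with a 22.3 kcal/mol barrier in electronic energy above the separated molecules at ωB97M-V/def2-TZVP//B3LYP-D3(BJ)/def2-SVP in the gas phase. The blind forecast of 30.0 kcal/mol for the barrier in electronic energy above the separated molecules at ωB97M-V/def2-TZVP//B3LYP-D3(BJ)/def2-SVP in the gas phase came out 7.7 kcal/mol too high. At the product end of the path, the calculation gives a reaction energy of -35.0 kcal/mol in electronic energy between the separate, relaxed molecules of the two sides at ωB97M-V/def2-TZVP//B3LYP-D3(BJ)/def2-SVP in the gas phase. The blind forecast of -27.0 kcal/mol for the reaction energy in electronic energy between the separate, relaxed molecules of the two sides at ωB97M-V/def2-TZVP//B3LYP-D3(BJ)/def2-SVP in the gas phase came out 8.0 kcal/mol too high.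

Back to the barrier, and to where its count begins. A second figure for the same saddle point is a 26.5 kcal/mol barrier in electronic energy above the complex of the two partners at ωB97M-V/def2-TZVP//B3LYP-D3(BJ)/def2-SVP in the gas phase. The level used for the geometries has its own gap between these two starting points. Counted from the complex of the two partners the barrier in electronic energy at B3LYP-D3(BJ)/def2-SVP in the gas phase is 6.2 kcal/mol higher than counted from the separated molecules. Keep basis-set superposition in mind: with a double-zeta basis, partners that sit close use each other's basis functions, so the complex and the saddle point both come out a few kcal/mol too low relative to the separated molecules.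

Now the level of theory. With the saddle point and the minima on both sides kept as optimised at B3LYP-D3(BJ)/def2-SVP, the barrier in electronic energy above the separated molecules in the gas phase comes to 18.3 kcal/mol at B3LYP-D3(BJ)/def2-SVP, 23.4 kcal/mol at M06-2X/def2-TZVP, 17.6 kcal/mol at PBE0-D3(BJ)/def2-TZVP and 22.3 kcal/mol at ωB97M-V/def2-TZVP. Two of those figures are worth a line each. Set against B3LYP-D3(BJ)/def2-SVP, M06-2X/def2-TZVP//B3LYP-D3(BJ)/def2-SVP raises the barrier, counted from the separated molecules, by 5.2 kcal/mol, both in electronic energy in the gas phase. Set against B3LYP-D3(BJ)/def2-SVP, PBE0-D3(BJ)/def2-TZVP//B3LYP-D3(BJ)/def2-SVP moves the barrier, counted from the separated molecules, by 0.7 kcal/mol, which counts as about the same, both in electronic energy in the gas phase.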